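`CC(C)(C)[CH2:11]/[CH:5]=[CH:8]\[CH:2]=[CH:4]/[CH:3]=[CH2:6]>>CC(C)(C)/[CH:11]=[CH:5]/[CH:8]=[CH:2]\[CH:4]=[CH:3]/[CH3:6]`

`Fc1ccc([CH2:11]/[CH:5]=[CH:8]\[CH:2]=[CH:4]/[CH:3]=[CH2:6])cc1>>Fc1ccc(/[CH:11]=[CH:5]/[CH:8]=[CH:2]\[CH:4]=[CH:3]/[CH3:6])cc1`

The two reactions drawn here belong to one class: read from left to right, each is a [1,7]-sigmatropic hydrogen shift.

Single change between the two: the group on C11, a tert-butyl group in the tert-butyl member and a 4-fluorophenyl group in the 4-fluorophenyl member. Everything else in the drawings is shared. Each reactant is an open-chain triene of seven carbons, with C6 as the methylene end, double bonds at C3-C6, C2-C4 and C5-C8, and C11 as the saturated end, carrying H11, a second hydrogen and the group. In both members H11-C6 forms and H11-C11 breaks, which puts H11 at the opposite end of the chain. Reading along the chain, in the same step: C3-C6 drops to a single bond, C4-C3 rises to a double bond, C2-C4 drops to a single bond, C8-C2 rises to a double bond, C5-C8 drops to a single bond, C11-C5 rises to a double bond. Note the position: the group sits directly on a reacting atom, C11, the carbon whose bond to H11 breaks. In the 4-fluorophenyl member the fluorine stands on the ring carbon opposite the one bonded to C11. Products: again open-chain trienes, with C6 now a methyl end carrying the former H11, and C11 a double-bond carbon that keeps the group and one hydrogen.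

One set of geometries, from the gas phase, serves both media; all barriers here are electronic energies from one level, B3LYP-D3(BJ)/def2-SVP; no lower barrier is named where the two lie within 1.0 kcal/mol; for either member a barrier is the height above the reactant at its lowest located minimum.

The tert-butyl member's barrier stands at 21.4 kcal/mol and the 4-fluorophenyl member's at 18.2 kcal/mol in the gas phase: the 4-fluorophenyl member has the lower barrier, by 3.2 kcal/mol.

For the tert-butyl member the barrier in a conductor-like polarizable continuum model of acetonitrile is 21.8 kcal/mol, for the 4-fluorophenyl member it is 18.9 kcal/mol; the 4-fluorophenyl member's is the lower by 2.9 kcal/mol.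

From the gas phase to the conductor-like model of acetonitrile the tert-butyl member's barrier moves by +0.4 kcal/mol and the 4-fluorophenyl member's by +0.7 kcal/mol; with its sign, as the 4-fluorophenyl member's barrier less the tert-butyl member's, the gap reads -3.2 kcal/mol and then -2.9 kcal/mol: a move of 0.3 kcal/mol.

Taking the counted pairs of the class together, 164 pairs of 66 reactions, the sizes of the moves have these medians: 0.5 kcal/mol for a barrier, 0.1 kcal/mol for a gap; for eight of ten gaps the move is 0.5 kcal/mol or less; where the gap is called in the gas phase, in 102 pairs, the order holds in the conductor-like model of acetonitrile in 95, turns in none and is too close to call in 7; this pair is among those counted.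

For a further pair of this class, the gap in the gas phase stands for the gap in the conductor-like model of acetonitrile, give or take 0.5 kcal/mol in eight cases of ten; the barriers themselves move at least twice as far: 0.5 kcal/mol in the median against 0.1 kcal/mol; these numbers leave aside how near the continuum model comes to the truth.

This pair's own move of the gap, 0.3 kcal/mol, lies within the 0.5 kcal/mol that covers eight cases of ten; the order of the two holds, with the 4-fluorophenyl member the lower in the gas phase as in the conductor-like model of acetonitrile.

How often such an estimate holds was counted on some computed cases of the class; for further cases it may hold less often.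

On the same geometries the more reliable ωB97M-V/def2-TZVP gives gas-phase barriers of 27.5 kcal/mol for the tert-butyl member and 25.2 kcal/mol for the 4-fluorophenyl member.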